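`COC(=O)C(C)(C)[c:5]1[n:7][s:1][c:6](=O)[o:3]1`

Notes to self, starting with the reacting ring. C5 carries a quaternary carbon with two methyl groups and an ester group on it. C6 carries a carbonyl oxygen. O3 bridges C5 and C6, while N7 and S1 complete the other side of the ring. The reactant `COC(=O)C(C)(C)c1nsc(=O)o1` is a five-membered ring with one side chain.

The step as drawn: `COC(=O)C(C)(C)[c:5]1[n:7][s:1][c:6](=O)[o:3]1>>COC(=O)C(C)(C)[C:5]#[N+:7][S-:1].O=[C:6]=[O:3]`

As drawn, from left to right, this step is a loss of carbon dioxide from a 1,3,4-oxathiazol-2-one to a nitrile sulfide.

Reading the drawing, C5-O3 and S1-C6 break, C6-O3 rises to a double bond, and C5-N7 rises to a triple bond. The side chain stays on C5 and leaves with the nitrile sulfide, and the carbonyl oxygen stays on C6.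

What should this cost? The forecaster reasoned from the structures alone that the product dipole was a high-energy species with separated formal charges and a weak nitrogen-sulfur bond. The forecaster expected the stability of carbon dioxide to offset part of the cost of making that dipole and expected the step to stay uphill in electronic energy. The forecaster judged both breaking ring bonds to be reasonably strong. The forecaster reasoned that the saturated substituent on C5 could offer no conjugation with the forming triple bond. The forecaster judged the ring to be unactivated and expected a barrier to match.

Now the numbers, and first the convention: unless something else is named, barriers are counted from the reactant at its lowest located minimum and given in electronic energy, in the gas phase, at ωB97M-V/def2-TZVP//B3LYP-D3(BJ)/def2-SVP.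

The climb to the saddle point comes out as a 40.0 kcal/mol barrier at ωB97M-V/def2-TZVP//B3LYP-D3(BJ)/def2-SVP in the gas phase, in electronic energy, above the reactant at its lowest located minimum.

The blind forecast of 33.0 kcal/mol for the barrier in electronic energy above the reactant at its lowest located minimum at ωB97M-V/def2-TZVP//B3LYP-D3(BJ)/def2-SVP in the gas phase came out 7.0 kcal/mol too low.

Next, the kinds of energy, one at a time. Adding the zero-point term gives a 37.9 kcal/mol barrier at ωB97M-V/def2-TZVP//B3LYP-D3(BJ)/def2-SVP in the gas phase, in electronic energy with zero-point energy, above the reactant at its lowest located minimum. Enthalpy brings a 38.5 kcal/mol barrier at ωB97M-V/def2-TZVP//B3LYP-D3(BJ)/def2-SVP in the gas phase, in enthalpy, above the reactant at its lowest located minimum. Free energy brings a 37.1 kcal/mol barrier at ωB97M-V/def2-TZVP//B3LYP-D3(BJ)/def2-SVP in the gas phase, in free energy (harmonic, 1 atm), above the reactant at its lowest located minimum. The low modes get their own treatment in a 37.3 kcal/mol barrier at ωB97M-V/def2-TZVP//B3LYP-D3(BJ)/def2-SVP in the gas phase, in free energy (low modes after Grimme, 1 atm), above the reactant at its lowest located minimum.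

The standard state is the fixed pressure or concentration at which every species is taken when a free energy is quoted.

Changing it gives a 37.1 kcal/mol barrier at ωB97M-V/def2-TZVP//B3LYP-D3(BJ)/def2-SVP in the gas phase, in free energy (harmonic, 1 M), above the reactant at its lowest located minimum. With the low-mode treatment, the same change gives a 37.3 kcal/mol barrier at ωB97M-V/def2-TZVP//B3LYP-D3(BJ)/def2-SVP in the gas phase, in free energy (low modes after Grimme, 1 M), above the reactant at its lowest located minimum.

Where does the count start? Taken from the path's own end, the climb comes to a 39.9 kcal/mol barrier at ωB97M-V/def2-TZVP//B3LYP-D3(BJ)/def2-SVP in the gas phase, in electronic energy, above the minimum at the reactant end of the path.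

Last, where the step leads. The step carries a 10.9 kcal/mol reaction energy at B3LYP-D3(BJ)/def2-SVP in the gas phase, in electronic energy, between the minima at the two ends of the path. It carries an 18.8 kcal/mol reaction energy at ωB97M-V/def2-TZVP//B3LYP-D3(BJ)/def2-SVP in the gas phase, in electronic energy, between the minima at the two ends of the path. It also carries a 23.7 kcal/mol reaction energy at ωB97M-V/def2-TZVP//B3LYP-D3(BJ)/def2-SVP in the gas phase, in electronic energy, between the separate, relaxed molecules of the two sides.

The blind forecast of 8.0 kcal/mol for the reaction energy in electronic energy between the separate, relaxed molecules of the two sides at ωB97M-V/def2-TZVP//B3LYP-D3(BJ)/def2-SVP in the gas phase came out 15.7 kcal/mol too low.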